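`[N-:9]=[N+:3]=[O:1].COC(OC)[CH:8]=[CH2:6]>>COC(OC)[C@@H:8]1[N:9]=[N:3][O:1][CH2:6]1`

`[N-:9]=[N+:3]=[O:1].C1CC1[CH:8]=[CH2:6]>>C1CC1[C@@H:8]1[N:9]=[N:3][O:1][CH2:6]1`

The two reactions shown share their class: either one, taken from left to right as drawn, is a 1,3-dipolar cycloaddition of nitrous oxide to an alkene.

One change separates the two: the group on C8 is dimethoxymethyl in the dimethoxymethyl member and cyclopropyl in the cyclopropyl member. Left-hand side, each member: nitrous oxide, drawn as the chain N9, N3, O1 with a negative charge on N9 and a positive one on N3, plus a separate alkene whose double bond runs between C8 and the terminal methylene carbon C6. Right-hand side, each member: one molecule, a five-membered ring running C8, N9, N3, O1, C6 and back to C8, with no formal charges. Two bonds are new, the same two in both members: O1-C6 and N9-C8. No bond is gone outright. O1-N3 drops to a single bond, and C6-C8 drops to a single bond. Now the group. It sits directly on C8, an atom whose bonds change, on both sides. On the left C8 is an alkene carbon; on the right it is a ring carbon bonded to N9. In the dimethoxymethyl member the attached atom is the group's central carbon, which bears the two methoxy groups. In the cyclopropyl member the attached atom is a carbon of the three-membered ring.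

A difference of 1.0 kcal/mol or less is too close to call; above that, the lower reaction energy is the more negative or less positive one; the four reaction energies are electronic energies, computed at B3LYP-D3(BJ)/def2-SVP; structures are not part of the comparison: reactants and products are the gas-phase ones in both media; right-hand side less left-hand side, taken between the separate, relaxed molecules of the two sides: that is either member's reaction energy.

Taken in the gas phase, the reaction energy is -9.4 kcal/mol in the dimethoxymethyl member's case and -6.8 kcal/mol in the cyclopropyl member's; the two differ by 2.6 kcal/mol, with the dimethoxymethyl member the lower.

The dimethoxymethyl member has a reaction energy of -11.2 kcal/mol in a conductor-like polarizable continuum model of acetonitrile, the cyclopropyl member one of -8.7 kcal/mol; the two differ by 2.5 kcal/mol, with the dimethoxymethyl member the lower.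

The difference, the cyclopropyl member's reaction energy less the dimethoxymethyl member's, is what a formal exchange would cost or give: the cyclopropyl member's reaction forwards together with the dimethoxymethyl member's backwards.

As the medium changes, the dimethoxymethyl member's reaction energy shifts by -1.8 kcal/mol, the cyclopropyl member's by -1.9 kcal/mol; that takes the difference from +2.6 kcal/mol to +2.5 kcal/mol: a change of 0.1 kcal/mol.

From 119 reactions of this class 104 pairs were formed and counted: 0.6 kcal/mol is the median size of a difference's change, 1.8 kcal/mol that of a reaction energy's shift; in eight pairs out of ten the change is 1.3 kcal/mol or less; of 76 pairs with a lower member in the gas phase, that member is still the lower in the conductor-like model of acetonitrile in 65, the other one in 1, and the call is too close in 10; this pair is part of that count.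

For a pair of the class that was not counted, take the difference as it stands in the gas phase and use that value in the conductor-like model of acetonitrile: eight pairs out of ten stay within 1.3 kcal/mol; the lower member stays the lower in 65 of 76 pairs that can be ranked; single reaction energies are shifted at least twice as much, 1.8 kcal/mol against 0.6 kcal/mol in the median; agreement between the two settings is counted; the accuracy of the continuum model is a separate matter.

Carried over unchanged, this pair's difference would be off by 0.1 kcal/mol, within the 1.3 kcal/mol allowed; the ranking is the same both times: the dimethoxymethyl member lies lower in the gas phase and in the conductor-like model of acetonitrile.

How often such an estimate holds was counted on some computed cases of the class; for further cases it may hold less often.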